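`COC(=O)[C:8]1=[C:6](C(=O)C(F)(F)F)[N:1](C)[C:4](=[O:2])[C:5]1=[O:9]`

The bonds that have to be broken are N1-C4 and C4-C5, and none has to be made, in the step `COC(=O)[C:8]1=[C:6](C(=O)C(F)(F)F)[N:1](C)[C:4](=[O:2])[C:5]1=[O:9]>>COC(=O)[C:8](/[C:6](C(=O)C(F)(F)F)=[N:1]/C)=[C:5]=[O:9].[C-:4]#[O+:2]`. The step drawn here, read from left to right, is a loss of carbon monoxide from a pyrrole-2,3-dione to an imidoylketene.

The reactant `COC(=O)[C:8]1=[C:6](C(=O)C(F)(F)F)[N:1](C)[C:4](=[O:2])[C:5]1=[O:9]` is built on a five-membered ring of N1, C4, C5, C8 and C6. N1 carries a methyl group and is bonded to C4 and C6 within the ring. C4 is a ring carbonyl carbon, double-bonded to O2, and it stands between N1 and C5. C5 is another ring carbonyl carbon, double-bonded to O9, and it is bonded to C4 and C8, which places the two carbonyl groups side by side. C8 carries the methyl ester group and C6 the trifluoroacetyl group, and C8-C6 is the double bond of the ring. These three substituents, the methyl group on N1 included, take no part in the bonds that change.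

Both ring bonds to C4 are lost, and C4 and O2 leave the ring as one fragment, `[C-:4]#[O+:2]`. C4-O2 is drawn there as a triple bond, with a negative formal charge on C4 and a positive one on O2. What remains is the open chain `C/[N:1]=[C:6](\C(=O)C(F)(F)F)[C:8](=[C:5]=[O:9])C(=O)OC`. In it N1-C6 rises to a double bond, which makes an imine, C8-C6 drops to a single bond, and C5-C8 rises to a double bond. C5 now bears just C8 and O9, the ketene carbon of the product.

Gas phase, electronic energies, barriers from the reactant at its lowest located minimum; the geometries come from B3LYP-D3(BJ)/def2-SVP. Between B3LYP-D3(BJ)/def2-SVP and B3LYP-D3(BJ)/def2-TZVP this step's barrier moves by -5.1 kcal/mol: from 39.9 kcal/mol to 34.8 kcal/mol. The class's own record, 125 steps computed alike: a median move of -5.1 kcal/mol, eight of ten from -5.6 kcal/mol to -4.6 kcal/mol: this step lies inside that span. In eight of ten or more of these steps the class's median, added to the barrier at B3LYP-D3(BJ)/def2-SVP, gave the barrier at B3LYP-D3(BJ)/def2-TZVP to within 0.5 kcal/mol: on a next step of the class computed alike allow for that much. On this step itself 39.9 kcal/mol with the median added gives 34.8 kcal/mol, 0.0 kcal/mol from the 34.8 kcal/mol at B3LYP-D3(BJ)/def2-TZVP: within that allowance; with nothing added the two barriers lie 5.1 kcal/mol apart; this step is one of the 125 steps counted.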